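`CC(C)[C:5]#[N+:7][O-:1].C[C:9]#[C:4]Br>>CC(C)[c:5]1[n:7][o:1][c:4](Br)[c:9]1C`

`CC(C)[C:5]#[N+:7][O-:1].CC[C:4]#[C:9]C>>CC[c:4]1[o:1][n:7][c:5](C(C)C)[c:9]1C`

Taken from left to right as drawn, each of the two reactions is a 1,3-dipolar cycloaddition of a nitrile oxide to an alkyne.

The single change between the two structures is the group on C4: a bromine atom in the bromo member, an ethyl group in the ethyl member. On the left-hand side of each reaction stand two separate molecules. One is the nitrile oxide, the same in both members, with an isopropyl group on C5, a triple bond C5-N7, and O1 bound to N7; N7 carries a formal positive charge and O1 a formal negative one. The other is the alkyne, whose triple bond joins C9, which bears a methyl group, to C4. On the right-hand side stands one neutral molecule, a five-membered ring running O1, N7, C5, C9, C4. Two new bonds appear in it, alike in both members: C5-C9 forms and O1-C4 forms. The triple bonds C5-N7 and C9-C4 are gone; each of these atom pairs stays joined by a ring bond. The changed group sits directly on C4, an atom whose bonds change, on both sides: at one end of the alkyne on the left-hand side, and on the ring carbon bound to O1 and C9 on the right-hand side. In the ethyl member the methylene carbon of the group is the atom bound to C4.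

What is compared throughout is the electronic reaction energy at B3LYP-D3(BJ)/def2-SVP; right-hand side less left-hand side, taken between the separate, relaxed molecules of the two sides: that is either member's reaction energy; the four numbers rest on the structures optimised in the gas phase; a difference of 1.0 kcal/mol or less is too close to call; above that, the lower reaction energy is the more negative or less positive one.

In the gas phase the bromo member shows a reaction energy of -81.5 kcal/mol, the ethyl member one of -79.6 kcal/mol; the bromo member's reaction energy is the lower of the two, by 1.9 kcal/mol.

The reaction energies in a conductor-like polarizable continuum model of acetonitrile are -79.0 kcal/mol (the bromo member) and -77.6 kcal/mol (the ethyl member), so that the bromo member lies 1.4 kcal/mol lower.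

On paper, the ethyl member's reaction forwards and the bromo member's backwards add up to an exchange, whose energy is the ethyl member's reaction energy less the bromo member's.

On going from the gas phase to the conductor-like model of acetonitrile the reaction energy of the bromo member shifts by +2.5 kcal/mol, the one of the ethyl member by +2.0 kcal/mol: the difference goes from +1.9 kcal/mol to +1.4 kcal/mol, a change of 0.5 kcal/mol.

The count for this class covers 245 pairs built from 172 reactions: a reaction energy shifts by 2.1 kcal/mol in the median, a difference by 0.4 kcal/mol (sizes only); eight in ten differences change by 0.9 kcal/mol at most; for the 156 pairs that can be ranked in the gas phase, the ranking in the conductor-like model of acetonitrile is the same in 139, reversed in none and too close to call in 17; this pair was itself counted for the class.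

If a pair is a new one of this class, take the difference as it stands in the gas phase and use that value in the conductor-like model of acetonitrile: eight pairs out of ten stay within 0.9 kcal/mol; of the 156 ranked pairs the ranking survives in 139; for a single reaction energy the median shift is 2.1 kcal/mol: at least twice a difference's 0.4 kcal/mol; the counts compare one setting with the other and give no verdict on the continuum model.

Held against that rule, this pair's difference changes by 0.5 kcal/mol, within the rule's 0.9 kcal/mol; the bromo member stays the lower member, in the gas phase and in the conductor-like model of acetonitrile.

How often such an estimate holds was counted on some computed cases of the class; for further cases it may hold less often.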